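`[NH:2]1[CH2:8][CH2:4][CH:6]([CH2:7][CH2:3]1)[S:1]Cc1nc2c(c(=O)[nH]1)c(F)cc(NC1CCCC1)c2`

Look first at what hangs on the ring: a thioether sulfur, S1, sits on C6, and from it a methylene leads to a quinazolinone, whose fused benzene ring carries a fluorine and a cyclopentylamino group. At the opposite corner of the ring sits N2, a secondary amine bearing H2. Here is the whole molecule: `[NH:2]1[CH2:8][CH2:4][CH:6]([CH2:7][CH2:3]1)[S:1]Cc1nc2c(c(=O)[nH]1)c(F)cc(NC1CCCC1)c2`. The ring to watch runs C6-C4-C8-N2-C3-C7 and back to C6, and C3, C4, C7 and C8 are bare methylenes. What happens here is a piperidine ring moving out of its chair. The quinazolinone stays attached through the sulfur and the methylene, and it rides along on that tether as the ring folds. OrbMol v2 (a neural network potential) provided both energies and geometries. The drawing leaves several things open. Which way do H2 and S1 point at the start? What shape does the ring reach when it settles again? Does N2 change its shape along the way? How deep is the pucker at each stop? And what does the trip cost in energy? In the chair, H2 on N2 is equatorial and S1 on C6 is axial. A chair with an axial group need not be the lower of the ring's two chairs. The two minima are a chair and a twist-boat. Next come readings of the nitrogen and then of the whole ring. The sum of the three bond angles at N2 reads 342° at the saddle point, against about 330° in the chair and about 330° in the twist-boat. The total pucker of the ring is 0.58 Å in the chair, 0.56 Å in the transition state and 0.73 Å in the twist-boat. These shapes and the energies below all come from the same calculation. The potential imitates ωB97M-V in def2-TZVPD. Now follow the energy along the path, from the chair over the saddle point to the twist-boat. Gas-phase electronic energy is meant, counted from the starting minimum. Leaving the chair, the ring makes a climb of 10.6 kcal/mol to the saddle point. The barrier is that of a single initial conformer. The step ends 5.8 kcal/mol above its start. Once there, the twist-boat faces a barrier of 4.8 kcal/mol for the way back. This is the first leg of a ring inversion; the way on to the other chair was not computed.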